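Trust only what is drawn: what sits on the reacting atoms? The step as drawn: `CC(=O)c1ccc(-[c:5]2[n:1][n:8][n:2](C)[n:4]2)cc1>>CC(=O)c1ccc([C:5]#[N+:4][N-:2]C)cc1.[N:1]#[N:8]`. The five-membered ring on the left is made of C5, N1, N8, N2 and N4. C5 carries a benzene ring with an acetyl group at its para position, N2 carries a methyl group, and N1, N8 and N4 carry no substituent. N4 sits between C5 and N2. On the right of the arrow C5, N4 and N2 stay joined in a chain, with the aryl group still on C5 and the methyl group still on N2, and N1 and N8 leave as dinitrogen. Two ring bonds break, C5-N1 and N2-N8.

As drawn, from left to right, this step is a loss of dinitrogen from a 2,5-disubstituted tetrazole to a nitrile imine.

What might one foresee from this alone? The forecaster reasoned that the ring would have to be destroyed ahead of any gain, and that this cost would govern the barrier. The forecaster judged the aryl group on C5 and the methyl group on N2 to be of small help against that cost. The forecaster reasoned that the gain from dinitrogen and from the new carbon-nitrogen triple bond would come only near the product end. The forecaster argued that the nitrogen-nitrogen bond N2-N8 would be weaker than C5-N1 and would lengthen ahead of it. The forecaster pictured N2 taking on negative charge as N2-N8 stretched. In the forecaster's view C5-N1 would give way afterwards in the same motion, through a single transition state in one stage. It expected the stabilising features to appear on the product side, so the transition state should be late, with both breaking bonds already long.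

Numbers need their terms: unless something else is named, an energy here is an electronic energy at B3LYP-D3(BJ)/def2-SVP in the gas phase, and a barrier is counted from the minimum at the reactant end of the path. Likewise, by bond order is meant the Wiberg bond order in the IAO basis.

How long are C5-N1 and N2-N8 at a point close to the reactant end? 2% into the stretch of the path in which the bonds change, the electronic energy at B3LYP-D3(BJ)/def2-SVP in the gas phase stands at 8.9 kcal/mol above the minimum at the reactant end of the path; C5-N1 is 1.37 Å long (bond order 1.28), N2-N8 is 1.44 Å long (1.17).

Where does the transition state lie? The transition state comes at 57% of the stretch of the path in which the bonds change.

How far have the two breaking bonds gone by then? The blind forecast that the transition state would be late holds: the two breaking bonds have made 70% of their change in bond order at the transition state, on average: by that measure (under 40% early, over 60% late) it is late; where it lies on the way, in per cent of the stretch, is another measure.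

Does N2-N8 change ahead of C5-N1, or the reverse? The blind forecast that N2-N8 would change before C5-N1 along the path stays open: the calculation does not settle it.

How many stages does the path pass through? The forecast that the path would run in one stage holds: the path has a single stage.

And how high is the saddle point? The calculation arrives at a barrier of 52.2 kcal/mol in electronic energy above the minimum at the reactant end of the path at ωB97M-V/def2-TZVP//B3LYP-D3(BJ)/def2-SVP in the gas phase. Beside it stands a barrier of 43.9 kcal/mol in electronic energy above the minimum at the reactant end of the path at B3LYP-D3(BJ)/def2-SVP in the gas phase. The blind forecast of 42.0 kcal/mol for the barrier in electronic energy above the minimum at the reactant end of the path at B3LYP-D3(BJ)/def2-SVP in the gas phase came out 1.9 kcal/mol too low, which counts as a hit.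

What is left of C5-N1 and N2-N8 on the far side of the saddle point? 74% into the stretch of the path in which the bonds change, the electronic energy at B3LYP-D3(BJ)/def2-SVP in the gas phase stands at 39.7 kcal/mol above the minimum at the reactant end of the path; C5-N1 is 2.11 Å long (bond order 0.21), N2-N8 is 2.33 Å long (0.16).

The point at 74% of that stretch is not the path's end: its energy stands 14.8 kcal/mol above the minimum at the product end of the path. The step has a reaction energy of 24.9 kcal/mol in electronic energy between the minima at the two ends of the path at B3LYP-D3(BJ)/def2-SVP in the gas phase.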